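`[CH:8]#[N+:2][S-:1].C[C:3](C)=[CH:7]c1ncco1`

What can be read off before any calculation? On one side stands the alkene `C[C:3](C)=[CH:7]c1ncco1`. Its double bond joins C3, which carries two methyl groups, to C7, which carries a hydrogen and the oxazole ring. On the other side stands a chain of three atoms, C8, N2 and S1, drawn with a triple bond from C8 to N2, a formal positive charge on N2 and a formal negative charge on S1. In all four members C8-C3 forms and S1-C7 forms. C8-N2 goes from triple as drawn to double as drawn, and C3-C7 drops to a single bond. The whole change, for one member, is `[CH:8]#[N+:2][S-:1].C[C:3](C)=[CH:7]c1ncco1>>C[C:3]1(C)[CH:8]=[N:2][S:1][C@@H:7]1c1ncco1`. Its product `CC1(C)C=NS[C@@H]1c1ncco1` holds a five-membered ring.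

What differs from member to member? The group on C8 alone, directly beside the new bond to C3. The cyanomethyl member `N#CC[C:8]#[N+:2][S-:1]` has a methylene between C8 and its cyano group. The difluoromethyl member `FC(F)[C:8]#[N+:2][S-:1]` has two fluorines on the carbon attached to C8. The methyl member `C[C:8]#[N+:2][S-:1]` has a plain methyl group there, and the hydrogen member `[CH:8]#[N+:2][S-:1]` has a hydrogen on C8. Three members put a carbon on C8; the fourth puts a hydrogen.

What would the structures lead one to look for? From them the forecaster reasoned that the alkene would be the electron-rich partner and the three-atom chain the electrophilic one. It argued that a withdrawing group on C8 should ease the addition and that a donating group should hamper it. The forecaster expected any size on C8 to cost energy because C8-C3 would have to form at a carbon bearing two methyl groups. The forecaster expected that the hydrogen member would have the lowest barrier for its small group. The difluoromethyl member should come next because its inductive withdrawal would offset its size. The cyanomethyl member should sit above it because the methylene would weaken the withdrawal. The methyl member should have the highest barrier because it would both donate and bring size to C8.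

How high are the four barriers? Any answer needs its terms: the level is ωB97M-V/def2-TZVP//B3LYP-D3(BJ)/def2-SVP in the gas phase and the energies are given in electronic energy, unless something else is named; a barrier is counted from the separated molecules. The blind forecast that the barriers would rise in the order the hydrogen member, the difluoromethyl member, the cyanomethyl member and the methyl member does not hold: in rising order of the barrier in electronic energy above the separated molecules at ωB97M-V/def2-TZVP//B3LYP-D3(BJ)/def2-SVP in the gas phase: the difluoromethyl member, 8.9 kcal/mol, and the cyanomethyl member, 9.1 kcal/mol, about the same; the hydrogen member, 11.4 kcal/mol; the methyl member, 13.3 kcal/mol. How wide is that spread? The barriers span a range of 4.4 kcal/mol between the lowest and the highest value of the barrier in electronic energy above the separated molecules at ωB97M-V/def2-TZVP//B3LYP-D3(BJ)/def2-SVP in the gas phase in the series.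

How far have the bonds come at the top of the climb? This question needs its terms too: bond orders are Wiberg bond orders in the IAO basis, at B3LYP-D3(BJ)/def2-SVP. The transition state is early in all four members. The two forming bonds have made 26% of their change in bond order on average at the transition state of the cyanomethyl member, and the two forming bonds have made 25% of their change in bond order on average at the transition state of the difluoromethyl member. For the other two, the two forming bonds have made 27% of their change in bond order on average at the transition state of the hydrogen member, and the two forming bonds have made 29% of their change in bond order on average at the transition state of the methyl member.

One distance can be checked as well. How long is S1-C7 at the transition state? In rising order of the length of S1-C7 at the transition state: the methyl member, 2.79 Å; the cyanomethyl member, 2.88 Å; the difluoromethyl member, 2.92 Å; the hydrogen member, 2.97 Å. Does that distance go along with the barrier? Among the four members, in three of the five pairs that differ in both, the lower barrier in electronic energy above the separated molecules at ωB97M-V/def2-TZVP//B3LYP-D3(BJ)/def2-SVP in the gas phase goes with the longer S1-C7 distance at the transition state, in the other two with the shorter: the two do not go one way together.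

Now the reaction energies. In rising order of the reaction energy in electronic energy between the separate, relaxed molecules of the two sides at ωB97M-V/def2-TZVP//B3LYP-D3(BJ)/def2-SVP in the gas phase: the difluoromethyl member, -56.3 kcal/mol; the cyanomethyl member, -54.2 kcal/mol; the hydrogen member, -48.2 kcal/mol; the methyl member, -44.6 kcal/mol. Does the reaction energy go along with the barrier here? Among the four members, in every pair that differs in both, the lower barrier in electronic energy above the separated molecules at ωB97M-V/def2-TZVP//B3LYP-D3(BJ)/def2-SVP in the gas phase goes with the lower reaction energy between the separate, relaxed molecules of the two sides.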